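How much does the barrier of this sulfur step depend on the level of theory?

Let us begin with the drawing, and take it slowly: `N#C[C:3](=[CH2:5])[CH2:9][O:6][S@:2](=O)c1ccccc1>>N#C[C:3]([CH2:5][S:2](=O)(c1ccccc1)=[O:6])=[CH2:9]`. On the left, S2 carries a phenyl ring, a doubly bonded oxygen and O6. O6 is bonded to the methylene carbon C9. C9 is attached to C3, and C3 bears the cyano group and a double bond to the methylene end C5. On the right, S2 is bonded to C5, and O6 is a second doubly bonded oxygen on S2. Reading across, C5-S2 forms and C9-O6 breaks. C3-C9 rises to a double bond, C5-C3 drops to a single bond, and O6-S2 rises to a double bond.

As drawn, from left to right, this step is a [2,3] rearrangement of an allyl sulfinate to an allyl sulfone.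

At the saddle point, the reacting atoms C5, C3, C9, O6 and S2 form a ring of five atoms. That saddle point and the minima on both sides were optimised at B3LYP-D3(BJ)/def2-SVP, and every other level here is a single point on those geometries. So there are two things to ask. What does each other level do to the barrier, and how high is the barrier at each one?

Unless the sentence names something else, read every energy as electronic energy at B3LYP-D3(BJ)/def2-SVP in the gas phase and every barrier as measured from the reactant at its lowest located minimum.

Take the shifts one level at a time. Set against B3LYP-D3(BJ)/def2-SVP, B3LYP/6-31G(d)//B3LYP-D3(BJ)/def2-SVP lowers the barrier, counted from the reactant at its lowest located minimum, by 1.6 kcal/mol; both barriers are in electronic energy in the gas phase. Next in line, set against B3LYP-D3(BJ)/def2-SVP, M06-2X/def2-TZVP//B3LYP-D3(BJ)/def2-SVP moves the barrier, counted from the reactant at its lowest located minimum, by 0.8 kcal/mol: the two values count as about the same; both barriers are in electronic energy in the gas phase. For the third level, set against B3LYP-D3(BJ)/def2-SVP, PBE0-D3(BJ)/def2-TZVP//B3LYP-D3(BJ)/def2-SVP lowers the barrier, counted from the reactant at its lowest located minimum, by 6.4 kcal/mol; both barriers are in electronic energy in the gas phase. Two levels remain, with one functional and two basis sets. Set against B3LYP-D3(BJ)/def2-SVP, ωB97X-D/6-311+G(d,p)//B3LYP-D3(BJ)/def2-SVP raises the barrier, counted from the reactant at its lowest located minimum, by 3.7 kcal/mol; both barriers are in electronic energy in the gas phase. For the last of them, set against B3LYP-D3(BJ)/def2-SVP, ωB97X-D/def2-TZVP//B3LYP-D3(BJ)/def2-SVP moves the barrier, counted from the reactant at its lowest located minimum, by 1.0 kcal/mol: the two values count as about the same; both barriers are in electronic energy in the gas phase.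

And how high is the barrier itself? Level by level, the barrier in electronic energy above the reactant at its lowest located minimum in the gas phase, always with the saddle point and the minima on both sides as optimised at B3LYP-D3(BJ)/def2-SVP, comes to 38.0 kcal/mol at B3LYP-D3(BJ)/def2-SVP, 36.4 kcal/mol at B3LYP/6-31G(d), 38.8 kcal/mol at M06-2X/def2-TZVP, 31.6 kcal/mol at PBE0-D3(BJ)/def2-TZVP, 41.7 kcal/mol at ωB97X-D/6-311+G(d,p) and 37.0 kcal/mol at ωB97X-D/def2-TZVP.

One question is left: where does the product lie relative to the reactant? The calculation arrives at a reaction energy that comes to 5.6 kcal/mol between the reactant and the product, each at its lowest located minimum, in electronic energy at B3LYP-D3(BJ)/def2-SVP in the gas phase. Beside it stands a reaction energy that comes to 3.7 kcal/mol between the reactant and the product, each at its lowest located minimum, in electronic energy at B3LYP/6-31G(d)//B3LYP-D3(BJ)/def2-SVP in the gas phase. Then there is a reaction energy that comes to -5.9 kcal/mol between the reactant and the product, each at its lowest located minimum, in electronic energy at M06-2X/def2-TZVP//B3LYP-D3(BJ)/def2-SVP in the gas phase. After that comes a reaction energy that comes to -11.7 kcal/mol between the reactant and the product, each at its lowest located minimum, in electronic energy at PBE0-D3(BJ)/def2-TZVP//B3LYP-D3(BJ)/def2-SVP in the gas phase. One of the pair that shares a functional gives a reaction energy that comes to 1.1 kcal/mol between the reactant and the product, each at its lowest located minimum, in electronic energy at ωB97X-D/6-311+G(d,p)//B3LYP-D3(BJ)/def2-SVP in the gas phase. The other gives a reaction energy that comes to -10.2 kcal/mol between the reactant and the product, each at its lowest located minimum, in electronic energy at ωB97X-D/def2-TZVP//B3LYP-D3(BJ)/def2-SVP in the gas phase.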